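`o1[n:6][c:5](c2c1CCCCC2)[C:3]([N:4]1[CH2:7]CN(c2ccc(OC)cc2)CC[CH2:2]1)=[O:1]`

Start and end share every bond, the ring that holds N4, the isoxazole ring with its fused carbocycle, and the methoxyphenyl group on the far ring nitrogen. The molecule is `o1[n:6][c:5](c2c1CCCCC2)[C:3]([N:4]1[CH2:7]CN(c2ccc(OC)cc2)CC[CH2:2]1)=[O:1]`. The moving part is C3-N4, the link from the carbonyl carbon C3 to the ring nitrogen N4. What happens here is a turn around the carbon-nitrogen bond in a tertiary amide. The isoxazole ring hangs on C3 through C5, which is bonded to N6. OrbMol v2 (a neural network potential) provided energies and structures.

The forecaster saw the drawing, the type of step and a note on the start, and no number. It took the barrier to be mainly the loss of the donation from N4 into the carbonyl, a donation that gave C3-N4 partial double character in a nearly flat starting form. The electron-poor isoxazole ring on C3 seemed likely to strengthen that donation a little, yet the fused saturated ring beside the attachment point pushed the heteroaryl ring out of the amide plane and crowded the starting form, and the forecaster judged that the saddle point relieved part of this crowding. It also recalled that aryl-type amides generally rotate more easily than simple alkyl ones, and that an isolated molecule gives its polar starting form no extra stabilisation. C7 and C2 were both methylene groups in a flexible ring, which suggested rotamers close in energy, with a small asymmetry from C7 lying on the shorter bridge towards the other nitrogen, and little added strain at the transition state. All this pointed it to a moderate barrier, with N4 pyramidal at the transition state, its lone pair perpendicular to the carbonyl system, and C3-N4 stretched to essentially a single bond.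

OrbMol v2 was fitted to ωB97M-V with def2-TZVPD. The energies here follow a single convention. Gas-phase electronic energy is meant, counted from the first minimum. The rotation passes through a saddle point 18.9 kcal/mol above the start. The barrier is that of one initial conformer. On the barrier the forecaster named 15.0 kcal/mol, which is 3.9 kcal/mol too low. The end lies at -0.9 kcal/mol against the start, which counts as level. The side of O1 is held by C7 before the turn and by C2 after the turn. Only one of the two ways over the top was calculated. Torsion angles follow the turn. The torsion angle O1-C3-N4-C2 reads 64° at the saddle, against about 180° before the turn and about 5° after the turn. The torsion O1-C3-N4-C7 runs from about 0° through -63° at the saddle point to about 180°. At the saddle point C7 and C2 straddle the carbonyl plane and lean toward O1. The bonds at C3 come next. C3-N4 reads 1.42 Å in the transition structure, against 1.35 Å before the turn and 1.35 Å after the turn. The forecast of 1.45 Å for the axis at the saddle point lay 0.03 Å too long. C3-O1 runs from 1.22 Å through 1.21 Å in the transition state to 1.22 Å. C3-C5 measures 1.49 Å in the transition state, against 1.50 Å before the turn and 1.50 Å after the turn. The geometry of the ring nitrogen has its own count. Before the turn the angle sum at N4 is 360°, at the transition state about 335°, after the turn 360°. A turn about C3-C5 comes with the motion. The tilt about C3-C5, counted from flat, moves from about 50° through about 5° at the transition state to about 55°.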